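`CC(C)/[CH:6]=[S+:3]/[O-:8].C[C:1](C)=[CH:4]CC#N`

Trust nothing that cannot be read off the drawing, so begin there. C6 carries an isopropyl group and one hydrogen, and it is double-bonded to S3, which bears the formal positive charge. O8 sits on S3 and bears the formal negative charge. In the alkene, C1 carries two methyl groups, while C4 carries one hydrogen and a cyanomethyl group. The reaction as drawn is `CC(C)/[CH:6]=[S+:3]/[O-:8].C[C:1](C)=[CH:4]CC#N>>CC(C)[C@@H:6]1[S:3][O:8][C@H:4](CC#N)[C:1]1(C)C`.

The step drawn here, read from left to right, is a 1,3-dipolar cycloaddition of a sulfine (a thiocarbonyl oxide) to an alkene.

Which atom pairs with which? The drawing settles that much. C6-C1 forms, joining the carbon with the isopropyl group to the carbon with two methyl groups. O8-C4 forms, joining the oxygen to the carbon with the cyanomethyl group. C1-C4 drops to a single bond, and C6-S3 drops to a single bond. Going round the ring of the drawn product, the atoms run C6, S3, O8, C4, C1, and C1 ends up with four carbon neighbours. C6 and C4 are drawn as stereocentres in that product. In the calculation the transition state has the endo shape, with cyanomethyl as the reference group, and its reacting atoms form a ring of five atoms.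

The drawing stops there, and the rest has to come from the calculation. What follows is electronic energy at B3LYP-D3(BJ)/def2-SVP in the gas phase wherever nothing else is named, with each barrier counted from the complex of the two partners. Charges are IAO charges and bond orders are Wiberg bond orders in the IAO basis.

How far apart are C6 and C1, and O8 and C4, where the stretch opens? 1% into the stretch of the path in which the bonds change, the electronic energy at B3LYP-D3(BJ)/def2-SVP in the gas phase stands at 5.9 kcal/mol above the complex of the two partners; C6-C1 is 2.75 Å long (bond order 0.05), O8-C4 is 2.59 Å long (0.05).

Where, then, does the transition state lie? The transition state lies at 48% of the stretch of the path in which the bonds change.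

Is that early or late? Judged by how far the bond changes have come, the transition state is early.

How high does it stand? The calculation finds a barrier in electronic energy above the complex of the two partners at B3LYP-D3(BJ)/def2-SVP in the gas phase that comes to 16.3 kcal/mol. Beside it stands a barrier in electronic energy above the complex of the two partners at ωB97M-V/def2-TZVP//B3LYP-D3(BJ)/def2-SVP in the gas phase that comes to 24.8 kcal/mol.

Is there any intermediate to look for between the two ends? Along the path the bonds change in one stage.

And what do C6-C1 and O8-C4 measure beyond the transition state? 75% into the stretch of the path in which the bonds change, the electronic energy at B3LYP-D3(BJ)/def2-SVP in the gas phase stands at 4.2 kcal/mol above the complex of the two partners; C6-C1 is 1.94 Å long (bond order 0.76), O8-C4 is 1.82 Å long (0.70).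

At 75% of that stretch the path is not yet at its end: the energy there lies 37.3 kcal/mol above the minimum at the product end of the path. The step as a whole has a reaction energy of -33.1 kcal/mol in electronic energy between the minima at the two ends of the path at B3LYP-D3(BJ)/def2-SVP in the gas phase. A basis as small as def2-SVP describes oxidised sulfur poorly. This step's reaction energy is better taken from ωB97M-V/def2-TZVP, which on the same geometries gives -27.7 kcal/mol.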